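How high is the barrier of the step `CC[C:8]#[N+:2][O-:6].CS(=O)(=O)[C:1](C)=[CH2:4]>>CC[C:8]1=[N:2][O:6][CH2:4][C@:1]1(C)S(C)(=O)=O`, and how far does that number differ from level to level on one set of structures?

The ring of atoms in which the bonds change has five members at the saddle point: C8, N2 and O6 from `CC[C:8]#[N+:2][O-:6]`, then C4 and C1 from `[CH2:4]=[C:1](C)S(C)(=O)=O`. In the first molecule, C8 carries the ethyl group and is drawn triple-bonded to N2. N2 bears the positive formal charge and O6 the negative one. In the second molecule, C1 carries a methyl group and the methylsulfonyl group, and it is double-bonded to the methylene end, C4. Two bonds form: C8-C1 and O6-C4. The carbon with the sulfonyl group is thus joined to the carbon with the ethyl group, and the methylene end is joined to oxygen. C1-C4 drops to a single bond. The product, `CC[C:8]1=[N:2][O:6][CH2:4][C@:1]1(C)S(C)(=O)=O`, is a five-membered ring, drawn with a double bond between C8 and N2 and with no formal charges.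

The step drawn here, read from left to right, is a 1,3-dipolar cycloaddition of a nitrile oxide to an alkene.

The saddle point and the minima on both sides were optimised at B3LYP-D3(BJ)/def2-SVP, and every other level here is a single point on those geometries. How high is the barrier at the level of the optimisation? What reaction energy belongs to it? And what do the other levels give for each on the same geometries?

What follows is electronic energy at B3LYP-D3(BJ)/def2-SVP in the gas phase, with each barrier counted from the separated molecules, wherever nothing else is named. The calculation gives a 2.4 kcal/mol barrier in electronic energy above the separated molecules at B3LYP-D3(BJ)/def2-SVP in the gas phase. For the step as a whole, it gives a -47.5 kcal/mol reaction energy in electronic energy between the separate, relaxed molecules of the two sides at B3LYP-D3(BJ)/def2-SVP in the gas phase.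

Now for ωB97X-D/def2-SVP, which shares its basis set with the optimisation. What does it give on those geometries? The saddle point comes out with a 7.2 kcal/mol barrier in electronic energy above the separated molecules at ωB97X-D/def2-SVP//B3LYP-D3(BJ)/def2-SVP in the gas phase. The step as a whole has a -52.3 kcal/mol reaction energy in electronic energy between the separate, relaxed molecules of the two sides at ωB97X-D/def2-SVP//B3LYP-D3(BJ)/def2-SVP in the gas phase. From B3LYP-D3(BJ)/def2-SVP to ωB97X-D/def2-SVP//B3LYP-D3(BJ)/def2-SVP the barrier, counted from the separated molecules, rises by 4.8 kcal/mol; both barriers are in electronic energy in the gas phase.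

Two further levels share one basis set between them. What does PBE0-D3(BJ)/def2-TZVP give on these geometries? The saddle point here comes out with an 8.4 kcal/mol barrier in electronic energy above the separated molecules at PBE0-D3(BJ)/def2-TZVP//B3LYP-D3(BJ)/def2-SVP in the gas phase. The step as a whole has a -47.2 kcal/mol reaction energy in electronic energy between the separate, relaxed molecules of the two sides at PBE0-D3(BJ)/def2-TZVP//B3LYP-D3(BJ)/def2-SVP in the gas phase. From B3LYP-D3(BJ)/def2-SVP to PBE0-D3(BJ)/def2-TZVP//B3LYP-D3(BJ)/def2-SVP the barrier, counted from the separated molecules, rises by 6.0 kcal/mol; both barriers are in electronic energy in the gas phase.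

And ωB97M-V/def2-TZVP, with that same basis set? Here the saddle point comes out with a 9.7 kcal/mol barrier in electronic energy above the separated molecules at ωB97M-V/def2-TZVP//B3LYP-D3(BJ)/def2-SVP in the gas phase. The step as a whole has a -49.9 kcal/mol reaction energy in electronic energy between the separate, relaxed molecules of the two sides at ωB97M-V/def2-TZVP//B3LYP-D3(BJ)/def2-SVP in the gas phase. From B3LYP-D3(BJ)/def2-SVP to ωB97M-V/def2-TZVP//B3LYP-D3(BJ)/def2-SVP the barrier, counted from the separated molecules, rises by 7.3 kcal/mol; both barriers are in electronic energy in the gas phase.

One level remains, M06-2X/6-311+G(d,p), with a basis set of its own. What does it give on the same geometries? The saddle point comes out with a 9.5 kcal/mol barrier in electronic energy above the separated molecules at M06-2X/6-311+G(d,p)//B3LYP-D3(BJ)/def2-SVP in the gas phase. The step as a whole has a -50.5 kcal/mol reaction energy in electronic energy between the separate, relaxed molecules of the two sides at M06-2X/6-311+G(d,p)//B3LYP-D3(BJ)/def2-SVP in the gas phase. From B3LYP-D3(BJ)/def2-SVP to M06-2X/6-311+G(d,p)//B3LYP-D3(BJ)/def2-SVP the barrier, counted from the separated molecules, rises by 7.1 kcal/mol; both barriers are in electronic energy in the gas phase.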